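Let us put the two reactants side by side on the board: `[H]/[N:1]=[C:9](\C)[C:3](=C)[C:8]#N` and `C=[C:3]([C:8]#N)/[C:9](C)=[N:1]/C`. Both have an imine nitrogen N1 doubly bonded to C9, and C9 carries a methyl group and is bonded to C3. C3 in turn bears a methylene group and the cyano carbon C8. The single thing that varies is the group on N1, hydrogen in one member and methyl in the other. N1 is itself a reacting atom, the one that receives the cyano group.

What must happen can be read from the drawn products, `C=[C:3]=[C:9](C)[NH:1][C:8]#N` and `C=[C:3]=[C:9](C)[N:1](C)[C:8]#N`. The bond N1-C8 forms. The bond C3-C8 breaks. C9-C3 rises to a double bond, and with the methylene group that gives an allene. C9-N1 drops to a single bond. The reacting atoms N1, C9, C3 and C8 form a ring of four atoms at the transition state.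

What would one say from the structures alone? The forecaster pictured the migrating cyano group as a cyanide-like fragment bearing negative charge, and it reasoned that the frame of C3, C9 and N1 would carry the matching positive charge. The forecaster argued that a methyl group on N1 should donate electron density and should make the nitrogen a better nucleophile toward C8. It reasoned that the methyl group would stabilise positive charge building on N1, something hydrogen could not do. The forecaster thought the methyl group would not stand in the way of the incoming cyano group. It also expected the tertiary cyanamide product to be better stabilised, and it thought the transition state should feel part of that. The forecaster expected the methyl member to have the lower barrier, by a modest but clear gap.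

Before any energy goes on the board, the convention: barriers are counted from the reactant as the data set optimised it on its own; unless something else is named they are given in electronic energy, in the gas phase, at B3LYP-D3/TZVP. The energies are the RGD1 data set's own, at B3LYP-D3/TZVP; the set assigned each saddle point to its reaction with a trained classifier and reports no path followed from any of them at a DFT level; bond orders and charges are ours, at B3LYP-D3(BJ)/def2-SVP on the data set's geometries. On which member comes out below: the blind forecast that the methyl member would have the lower barrier holds: the barrier in electronic energy at B3LYP-D3/TZVP in the gas phase (above the reactant as the data set optimised it on its own) for the hydrogen member, 70.4 kcal/mol, is higher than that for the methyl member, 64.2 kcal/mol. Read from one member to the other, the barrier in electronic energy at B3LYP-D3/TZVP in the gas phase (above the reactant as the data set optimised it on its own) of the methyl member lies 6.2 kcal/mol below that of the hydrogen member. The blind forecast of 2.0 kcal/mol for the gap by which the methyl member would lie below the other, both barriers taken in electronic energy at B3LYP-D3/TZVP in the gas phase (above the reactant as the data set optimised it on its own), came out 4.2 kcal/mol too small.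

Now we look at each saddle point, and we note that the bond orders are of Wiberg's kind, in the IAO basis and the charges are IAO charges, at B3LYP-D3(BJ)/def2-SVP on the data set's geometries. The varied group stands on N1. The bond to ask about is N1-C8, set beside C3-C8. In the calculation, at the transition state of the hydrogen member, N1-C8 is further along than C3-C8, and at the transition state of the methyl member, N1-C8 is further along than C3-C8. As for position, the transition state is late in both members. Across several descriptors, the two members are about the same in the mean share of their change in bond order that the two forming and breaking bonds have made, the charge on C8, the charge on C3 and the synchronicity, all at the transition state. On the substituted atom itself, the charge on N1 at the transition state of the methyl member, -0.08 e, is more positive than that at the transition state of the hydrogen member, -0.24 e. Finally the product side: the reaction energy in electronic energy at B3LYP-D3/TZVP in the gas phase (between the molecules of the two sides, each as the data set optimised it on its own) for the methyl member, 20.9 kcal/mol, is lower than that for the hydrogen member, 23.0 kcal/mol.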